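A: In `N#C[C:7]1=[C:6](C2CCCC2)[O:3][C:5](=[O:1])[C:2]1=[O:4]>>N#C[C:7]([C:6](C1CCCC1)=[O:3])=[C:2]=[O:4].[C-:5]#[O+:1]` the bonds to break are O3-C5 and C5-C2, and no new bond forms. The ring as drawn is five-membered: C7, C6, O3, C5 and C2. O1 sits on C5, O4 on C2, the cyano group on C7 and the cyclopentyl group on C6.

B: What is the step called?

A: The step drawn here, read from left to right, is a loss of carbon monoxide from a furan-2,3-dione to an alpha-oxoketene.

B: And the atoms that remain in the larger product?

A: Read from the drawing, O3-C6 rises to a double bond, C2-C7 rises to a double bond and C7-C6 drops to a single bond. C5 departs with O1 as a separate molecule, and C5-O1 rises to a triple bond.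

B: Where do the structures come from?

A: The saddle point and the minima on both sides were optimised at B3LYP-D3(BJ)/def2-SVP. Each other level is a single point on those structures.

B: Two questions, then. How high is the saddle point above the reactant, and how far does that number differ from level to level?

A: Here the level is B3LYP-D3(BJ)/def2-SVP in the gas phase, energies are told in electronic energy and a barrier is measured from the reactant at its lowest located minimum, save where something else is named. On that footing the calculation has a 28.3 kcal/mol barrier above the reactant at its lowest located minimum, in electronic energy at B3LYP-D3(BJ)/def2-SVP in the gas phase.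

B: And the single points, taken in turn?

A: The first gives a 29.5 kcal/mol barrier above the reactant at its lowest located minimum, in electronic energy at B3LYP/def2-SVP//B3LYP-D3(BJ)/def2-SVP in the gas phase. The second gives a 25.0 kcal/mol barrier above the reactant at its lowest located minimum, in electronic energy at B3LYP-D3(BJ)/def2-TZVP//B3LYP-D3(BJ)/def2-SVP in the gas phase. The third gives a 32.7 kcal/mol barrier above the reactant at its lowest located minimum, in electronic energy at PBE0-D3(BJ)/def2-TZVP//B3LYP-D3(BJ)/def2-SVP in the gas phase. The fourth gives a 27.1 kcal/mol barrier above the reactant at its lowest located minimum, in electronic energy at ωB97M-V/def2-TZVP//B3LYP-D3(BJ)/def2-SVP in the gas phase. The fifth gives a 28.7 kcal/mol barrier above the reactant at its lowest located minimum, in electronic energy at ωB97X-D/6-311+G(d,p)//B3LYP-D3(BJ)/def2-SVP in the gas phase.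

B: Now the two ends of the step. What separates them?

A: The structures as optimised carry a reaction energy of 23.2 kcal/mol between the separate, relaxed molecules of the two sides, in electronic energy at B3LYP-D3(BJ)/def2-SVP in the gas phase. In the same sequence, the single points give a reaction energy of 20.8 kcal/mol between the separate, relaxed molecules of the two sides, in electronic energy at B3LYP/def2-SVP//B3LYP-D3(BJ)/def2-SVP in the gas phase and a reaction energy of 16.8 kcal/mol between the separate, relaxed molecules of the two sides, in electronic energy at B3LYP-D3(BJ)/def2-TZVP//B3LYP-D3(BJ)/def2-SVP in the gas phase. Next stands a reaction energy of 26.1 kcal/mol between the separate, relaxed molecules of the two sides, in electronic energy at PBE0-D3(BJ)/def2-TZVP//B3LYP-D3(BJ)/def2-SVP in the gas phase. Then come a reaction energy of 15.4 kcal/mol between the separate, relaxed molecules of the two sides, in electronic energy at ωB97M-V/def2-TZVP//B3LYP-D3(BJ)/def2-SVP in the gas phase and a reaction energy of 17.1 kcal/mol between the separate, relaxed molecules of the two sides, in electronic energy at ωB97X-D/6-311+G(d,p)//B3LYP-D3(BJ)/def2-SVP in the gas phase.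

B: Back to the barrier. What is each shift against the level of the geometry?

A: For the first single point, in electronic energy in the gas phase, the change from B3LYP-D3(BJ)/def2-SVP to B3LYP/def2-SVP//B3LYP-D3(BJ)/def2-SVP raises the barrier, counted from the reactant at its lowest located minimum, by 1.2 kcal/mol.

B: The second?

A: There, in electronic energy in the gas phase, the change from B3LYP-D3(BJ)/def2-SVP to B3LYP-D3(BJ)/def2-TZVP//B3LYP-D3(BJ)/def2-SVP lowers the barrier, counted from the reactant at its lowest located minimum, by 3.3 kcal/mol.

B: The third?

A: For that one, in electronic energy in the gas phase, the change from B3LYP-D3(BJ)/def2-SVP to PBE0-D3(BJ)/def2-TZVP//B3LYP-D3(BJ)/def2-SVP raises the barrier, counted from the reactant at its lowest located minimum, by 4.4 kcal/mol.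

B: The fourth?

A: Here, in electronic energy in the gas phase, the change from B3LYP-D3(BJ)/def2-SVP to ωB97M-V/def2-TZVP//B3LYP-D3(BJ)/def2-SVP lowers the barrier, counted from the reactant at its lowest located minimum, by 1.2 kcal/mol.

B: And the fifth?

A: Lastly, in electronic energy in the gas phase, the change from B3LYP-D3(BJ)/def2-SVP to ωB97X-D/6-311+G(d,p)//B3LYP-D3(BJ)/def2-SVP moves the barrier, counted from the reactant at its lowest located minimum, by 0.4 kcal/mol: the two values count as about the same.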